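`CC(C)(C)[C:3](=[O:5])[N-:8][N+:7]#[C:4]c1ccccc1`

The bonds to be made and broken are read off the labelled atoms C3, O5, C4, N7 and N8 in this reaction: `CC(C)(C)[C:3](=[O:5])[N-:8][N+:7]#[C:4]c1ccccc1>>CC(C)(C)[c:3]1[o:5][c:4](-c2ccccc2)[n:7][n:8]1`. As drawn, from left to right, this step is a ring closure of an N-acyl nitrile imine to a 1,3,4-oxadiazole.

The reactant, `CC(C)(C)[C:3](=[O:5])[N-:8][N+:7]#[C:4]c1ccccc1`, is an open chain with one negative and one positive formal charge. At one end, a tert-butyl group sits on the carbonyl carbon C3, which is double-bonded to O5 and single-bonded to N8. N8 bears the formal negative charge and is joined to N7. N7 bears the formal positive charge and is triple-bonded to C4. C4 carries a phenyl ring as its other substituent. The chain of reacting atoms runs from O5 through C3, N8 and N7 to C4, with O5 and C4 as its two ends.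

C4-O5 forms and joins those two ends. This is the one new bond, and no bond is broken outright. C3-O5 drops to a single bond. N8-C3 rises to a double bond. C4-N7 drops to a double bond. The nitrogen-nitrogen bond is a single bond on both sides of the reaction. No atom enters or leaves, and the product is an isomer of the reactant.

The product, `CC(C)(C)[c:3]1[n:8][n:7][c:4](-c2ccccc2)[o:5]1`, is neutral and holds a new five-membered ring. O5 now bears C3 and C4, C3 keeps the tert-butyl group, and C4 keeps the phenyl ring.

Gas phase, electronic energies, barriers from the reactant at its lowest located minimum; the geometries come from B3LYP-D3(BJ)/def2-SVP. This step's barrier is 6.4 kcal/mol at B3LYP-D3(BJ)/def2-SVP and 5.0 kcal/mol at ωB97M-V/def2-TZVP: it moves by -1.4 kcal/mol. Among the 44 steps of its class computed alike the median move is -1.4 kcal/mol; between -2.2 kcal/mol and -1.3 kcal/mol lie eight of ten: this step lies inside that span. In eight of ten or more of these steps the class's median, added to the barrier at B3LYP-D3(BJ)/def2-SVP, gave the barrier at ωB97M-V/def2-TZVP to within 0.8 kcal/mol: on a next step of the class computed alike allow for that much. Tried on this step: 5.0 kcal/mol expected, 5.0 kcal/mol found at ωB97M-V/def2-TZVP: off by 0.0 kcal/mol, inside the allowance.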